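In `C[C:1]#[N+:7][N-:8][C:9](c1cccc(C#N)c1)=[O:5]>>C[c:1]1[n:7][n:8][c:9](-c2cccc(C#N)c2)[o:5]1`, C1-O5 has to be made, but what else has to be made or broken?

As drawn, from left to right, this step is a ring closure of an N-acyl nitrile imine to a 1,3,4-oxadiazole.

Only C1-O5 is new, and no bond has to be broken outright; the rest is a change of bond order. In the reactant, C1 carries a methyl group and a triple bond to N7, which bears the positive formal charge. N8 bears the negative formal charge and links N7 to C9, the carbon of the acyl group. C9 holds O5 as a carbonyl oxygen and also carries a phenyl ring with a cyano group in the meta position. The atoms C1, N7, N8, C9 and O5 make up a chain of five, and the two atoms that join are its ends. Drawn with alternating bonds, the product has C1-N7 as a double bond. N8-C9 rises to a double bond and C9-O5 drops to a single bond. O5 now bridges C9 and C1 in a five-membered ring, and the product as drawn carries no formal charge.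

A barrier is counted from the reactant at its lowest located minimum; the level is B3LYP-D3(BJ)/def2-SVP throughout, and the kind of energy is electronic; the geometries are those optimised in the gas phase, and a solvent model enters by single-point energies on them. This step's barrier is 7.3 kcal/mol in the gas phase and 8.1 kcal/mol in a conductor-like polarizable continuum model of toluene, and the shift is +0.8 kcal/mol. Among the steps counted for the class, 134 in all, the barrier shifts by a median of +0.8 kcal/mol, in eight of ten steps by +0.3 kcal/mol to +1.0 kcal/mol; this step belongs to those counted and lies within that span. As for a further step of this class, the class's rule gives that step's barrier in the conductor-like model of toluene as the one in the gas phase plus 0.8 kcal/mol, the margin being 0.5 kcal/mol, the span's greatest distance from the median; the margin takes up the spread of the shift: how near a continuum model comes to a real solvent is another matter; at 0.5 kcal/mol the margin is over half of the median's 0.8 kcal/mol: the rule says which way the barrier shifts rather than how far. For the step at hand, 7.3 kcal/mol plus 0.8 kcal/mol gives 8.1 kcal/mol, the very value computed in the conductor-like model of toluene, to the tenth; without the 0.8 kcal/mol of the rule the gap is 0.8 kcal/mol.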